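What can be read off the drawing, before any number? The diazo partner `CC(=O)[C:4](C)=[N+:2]=[N-:9]` carries an acetyl group and a methyl group on C4, and N9 stands at the end of its nitrogen chain. The alkyne `C[C:7]#[C:8]c1cccnc1` carries a methyl group on C7 and a 3-pyridyl group on C8. Its counterpart in the other member is `C[C:7]#[C:8]c1ccccn1`, with a 2-pyridyl group on C8. The whole step, for the 3-pyridyl member, is `CC(=O)[C:4](C)=[N+:2]=[N-:9].C[C:7]#[C:8]c1cccnc1>>CC(=O)[C@@:4]1(C)[N:2]=[N:9][C:8](c2cccnc2)=[C:7]1C`. Two bonds form, C4-C7 and N9-C8, and a ring of five atoms closes; C4-N2 drops to a single bond, and C7-C8 drops to a double bond.

What has been changed, and where? The pyridyl ring sits directly on C8, an atom that gains a bond. In the 2-pyridyl group the ring nitrogen stands next to the ring carbon joined to C8; in the 3-pyridyl group one carbon lies between them. Nothing else differs between the members.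

What could that shift of one atom do to the barrier? The forecaster reasoned that C8 would build up some negative character at the transition state. It argued that an aryl group able to take up that charge by conjugation should lower the barrier. The forecaster thought that the 2-pyridyl nitrogen would conjugate directly with C8 and would also pull the empty orbital of the alkyne down more strongly. The 3-pyridyl nitrogen was thought to act only inductively and should be weaker on both counts. The forecaster expected the 2-pyridyl member to have the lower barrier, and it guessed the size of the gap as well.

Unless the sentence names something else, read every energy as electronic energy at ωB97M-V/def2-TZVP on geometries from B3LYP-D3(BJ)/def2-SVP in the gas phase and every barrier as measured from the separated molecules. The blind forecast that the 2-pyridyl member would have the lower barrier holds: the barrier in electronic energy above the separated molecules at ωB97M-V/def2-TZVP//B3LYP-D3(BJ)/def2-SVP in the gas phase for the 3-pyridyl member, 18.0 kcal/mol, is higher than that for the 2-pyridyl member, 16.7 kcal/mol. As for the size of the gap, the blind forecast of 1.5 kcal/mol for the gap by which the 2-pyridyl member would lie below the other, both barriers taken in electronic energy above the separated molecules at ωB97M-V/def2-TZVP//B3LYP-D3(BJ)/def2-SVP in the gas phase, came out 0.2 kcal/mol too large, which counts as a hit.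

What is the difference, stated member against member? The barrier in electronic energy above the separated molecules at ωB97M-V/def2-TZVP//B3LYP-D3(BJ)/def2-SVP in the gas phase of the 3-pyridyl member lies 1.3 kcal/mol above that of the 2-pyridyl member.

What has to be known next is what each transition state looks like. The bond orders are of Wiberg's kind, in the IAO basis and the charges are IAO charges, at B3LYP-D3(BJ)/def2-SVP. Where on the path do they stand? The transition state is early in both members. The pyridyl group stands on C8. The bond to ask about is N9-C8, then C4-C7, and with them the charges on the four atoms that these bonds join. The two members are about the same in the mean share of their change in bond order that the two forming bonds have made, the charge on C4, the charge on N9, the charge on C7 and the charge on C8, all at the transition state.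

How evenly do the two forming bonds change in each member? The synchronicity at the transition state of the 2-pyridyl member, 0.87, is smaller than that at the transition state of the 3-pyridyl member, 0.94.

And where does the step end? Each member closes to its own product, `CC(=O)[C@@]1(C)N=NC(c2cccnc2)=C1C` and `CC(=O)[C@@]1(C)N=NC(c2ccccn2)=C1C`. The reaction energy in electronic energy between the separate, relaxed molecules of the two sides at ωB97M-V/def2-TZVP//B3LYP-D3(BJ)/def2-SVP in the gas phase for the 2-pyridyl member, -53.3 kcal/mol, is lower than that for the 3-pyridyl member, -49.7 kcal/mol.

One last question concerns the energies themselves: does the difference between the members hang on the level? The barrier in electronic energy above the separated molecules at B3LYP-D3(BJ)/def2-SVP in the gas phase for the 3-pyridyl member, 14.5 kcal/mol, is higher than that for the 2-pyridyl member, 13.2 kcal/mol.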